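Bonds to make in `O=[C:4]=[C:8](F)F.COC(=O)C[C:6]#[CH:3]>>COC(=O)C[C:6]1=[CH:3][C:4](=O)[C:8]1(F)F`: C8-C6 and C4-C3. Nothing breaks outright as drawn: C8-C4 drops to a single bond, and the triple bond C3-C6 ends up as the double bond of the ring. As drawn, from left to right, this step is a [2+2] cycloaddition of a ketene with an alkyne to a cyclobutenone. Partner A is `O=[C:4]=[C:8](F)F`, which bears C4 and C8, and partner B is `[CH:3]#[C:6]CC(=O)OC`, which bears C3 and C6.

Now the groups on the reacting atoms. C8 carries two fluorine atoms, and C4 carries the oxygen that stays on as the ring carbonyl. C3 is the end of the triple bond and holds its hydrogen, while C6 holds the methylene that leads to the ester group. The carbonyl carbon C4 therefore ends up bonded to the hydrogen-bearing C3, and the fluorinated C8 to C6, which has the side chain. The product is a four-membered ring.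

Questions to carry along: do C8-C6 and C4-C3 form at the same time, or does one of them lead? Where on the path is the saddle point? Which partner gives electrons, and what does it cost to bend each one into shape?

Start with the geometry. The optimised saddle point has lengths of 2.79 Å for C8-C6 and 1.94 Å for C4-C3 at the transition state. For scale, the finished ring has C8-C6 measuring 1.52 Å at the product end of the path and C4-C3 measuring 1.49 Å.

Next, how far has each bond come? By bond order is meant the Wiberg bond order in the IAO basis, by charge the IAO charge. The saddle point carries a C8-C6 bond order of 0.08 at the transition state and a C4-C3 bond order of 0.36. In terms of progress, C8-C6 has made 8% of its change in bond order, and C4-C3 has made 35% of its change in bond order. The two original multiple bonds stand at a C8-C4 bond order of 1.49 and a C3-C6 bond order of 2.45. Along the path C4-C3 changes before C8-C6. The path runs in two stages through a single transition state, with no minimum between them. The structure has a synchronicity of 0.38 at the transition state, and the transition state is early.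

What moves in the reaction coordinate? The saddle point has a single imaginary frequency of 338i cm-1, and of the stretching of the two forming bonds in the imaginary mode, C4-C3 makes up 96%.

Which way do the electrons go? At this point partner B has given up 0.23 e of charge at the transition state, and partner A has taken up 0.23 e of charge at the transition state. On the orbital side, the gap from the HOMO of partner B to the LUMO of partner A at B3LYP-D3(BJ)/def2-SVP, 4.5 eV, is smaller than the gap from the HOMO of partner A to the LUMO of partner B at B3LYP-D3(BJ)/def2-SVP, 6.6 eV.

Now the energies. Unless something else is named, barriers are counted from the complex of the two partners and given in free energy (low modes after Grimme, 1 M), in the gas phase, at B3LYP-D3(BJ)/def2-SVP. For the bending of the partners, the electronic distortion energy of partner B at B3LYP-D3(BJ)/def2-SVP in the gas phase, 3.9 kcal/mol, is smaller than that of partner A, 14.9 kcal/mol. Next comes an electronic interaction energy of -17.4 kcal/mol between the two distorted partners at the transition state at B3LYP-D3(BJ)/def2-SVP in the gas phase.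

How high is the step? Level after level on the same structures (the saddle point and the minima on both sides, from B3LYP-D3(BJ)/def2-SVP), the barrier in free energy (low modes after Grimme, 1 M) above the complex of the two partners in the gas phase reads 10.8 kcal/mol at B3LYP-D3(BJ)/def2-SVP, 9.2 kcal/mol at B3LYP-D3(BJ)/6-31G(d), 10.5 kcal/mol at B3LYP-D3(BJ)/def2-TZVP and 13.2 kcal/mol at ωB97X-D/6-311+G(d,p).

Where does it end? The ring closes with a reaction energy of -61.6 kcal/mol at B3LYP-D3(BJ)/def2-SVP in the gas phase, in free energy (low modes after Grimme, 1 M), between the minima at the two ends of the path.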